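What happens to the bonds when this alcohol meets this aldehyde, and how high is the climb?

Start with what the drawing gives you. The aldehyde `CCOC(=O)C(C)(C)[CH:4]=[O:3]` has its carbonyl carbon C4 double-bonded to O3 and carrying one hydrogen. Next to C4 stands a quaternary carbon with two methyl groups and an ester group on it. The alcohol `[CH3:6][OH:1]` has three hydrogens on C6, H6 among them, and O1 carries H1. Written out with labels, the step is `[CH3:6][OH:1].CCOC(=O)C(C)(C)[CH:4]=[O:3]>>[CH2:6]=[O:1].CCOC(=O)C(C)(C)[CH2:4][OH:3]`. The step drawn here, read from left to right, is an uncatalysed transfer of two hydrogens from an alcohol to a carbonyl group. Two bonds form, H6-C4 and H1-O3. Two bonds break, H6-C6 and O1-H1. C6-O1 rises to a double bond, and C4-O3 drops to a single bond.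

Here is what a forecaster expected from these structures alone. The forecaster reasoned that making formaldehyde from the alcohol would cost energy. It expected that cost to be roughly balanced by the gain from turning the aldehyde into a primary alcohol. That balance should place the transition state near the middle of the path. The forecaster judged that the barrier should be high with no Lewis acid or metal to polarise the carbonyl and no solvent to stabilise charge. It pictured H1 bridging toward O3 early, and it expected the growing alkoxide-like character on O1 to push H6 from C6 onto C4. The forecaster concluded that O1-H1 would change first. H6 should then follow in the same single stage, with no distinct intermediate along the way.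

Now for the calculation. Energies are given in electronic energy at B3LYP-D3(BJ)/def2-SVP in the gas phase, unless something else is named, and a barrier is counted from the complex of the two partners. Bond orders are Wiberg bond orders in the IAO basis.

Take the two moving hydrogens, H6 and H1: 1% into the stretch of the path in which the bonds change, the electronic energy at B3LYP-D3(BJ)/def2-SVP in the gas phase stands at 10.7 kcal/mol above the complex of the two partners; H6-C4 is 1.92 Å long (bond order 0.05), H1-O3 is 1.69 Å long (0.09), H6-C6 is 1.11 Å long (0.89), O1-H1 is 0.97 Å long (0.78).

Where does the transition state lie? The transition state comes at 47% of the stretch of the path in which the bonds change. The blind forecast that the transition state would be central holds: judged by how far the bond changes have come at the transition state, 50% on average (under 40% early, over 60% late), the transition state is central; the per cent of the stretch says where it lies on the way, which is another measure.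

How high is the climb? The calculation gives a barrier of 34.7 kcal/mol in electronic energy above the complex of the two partners at ωB97M-V/def2-TZVP//B3LYP-D3(BJ)/def2-SVP in the gas phase. Beside that comes a barrier of 30.4 kcal/mol in electronic energy above the complex of the two partners at B3LYP-D3(BJ)/def2-SVP in the gas phase. The blind forecast of 38.0 kcal/mol for the barrier in electronic energy above the complex of the two partners at B3LYP-D3(BJ)/def2-SVP in the gas phase came out 7.6 kcal/mol too high.

And do the bonds change together or one after the other? Along the path H6-C6 and O1-H1 change together. The blind forecast that the path would run in one stage holds: along the path the bonds change in one stage. As to sequence, the forecast that O1-H1 would change before H1-O3 along the path stays open: the calculation does not settle it.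

Return to H6 and H1 once more: 99% into the stretch of the path in which the bonds change, the electronic energy at B3LYP-D3(BJ)/def2-SVP in the gas phase stands at 12.9 kcal/mol above the complex of the two partners; H6-C4 is 1.11 Å long (bond order 0.88), H1-O3 is 0.98 Å long (0.78), H6-C6 is 1.91 Å long (0.06), O1-H1 is 1.71 Å long (0.09). At 99% of that stretch the path is not yet at its end: the energy there lies 7.1 kcal/mol above the minimum at the product end of the path. Next comes a reaction energy in electronic energy between the minima at the two ends of the path at B3LYP-D3(BJ)/def2-SVP in the gas phase that comes to 5.8 kcal/mol.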